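Which bonds have to change in `C[C@@:3]12C[C@@H](Sc3ccccc3)[C@@H:1]([CH:2]=[N:6]1)[N:9]=[N:5]2>>C[C:3]1=[N:6][CH:2]=[CH:1][C@H](Sc2ccccc2)C1.[N:9]#[N:5]`? C3-N5 and N9-C1 break, and nothing in the drawing joins two atoms that were apart. Read the left side atom by atom. C3 carries the methyl group and is bonded to a methylene carbon, to N6 and to N5. C1 is bonded to C2, to N9 and to the carbon that bears the phenylthio group. The N5-N9 unit spans C1 and C3 as a bridge across a six-membered ring. With the bridge gone as `[N:9]#[N:5]`, the drawing has to repair the ring that stays: C3-N6 rises to a double bond, C2-N6 drops to a single bond and C1-C2 rises to a double bond. N5-N9, drawn double on the left, is a triple bond on the right. What remains is `CC1=NC=C[C@H](Sc2ccccc2)C1`, with the phenylthio group still on its carbon. The step drawn here, read from left to right, is a retro-Diels-Alder loss of dinitrogen from the bridged adduct of an azine and an alkene or allene.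

What has to be known before anyone quotes a barrier for this step? To begin with, where the structures come from. The saddle point and the minima on both sides were optimised at B3LYP-D3(BJ)/def2-SVP, and every other level named here is a single point on those geometries. The level is B3LYP-D3(BJ)/def2-SVP in the gas phase, the energies are given in electronic energy and a barrier is counted from the reactant at its lowest located minimum, unless something else is named. How far does the barrier differ from one level to another, and how high is it at each?

Start with the level that keeps the functional and changes the basis set: from B3LYP-D3(BJ)/def2-SVP to B3LYP-D3(BJ)/6-31G(d)//B3LYP-D3(BJ)/def2-SVP the barrier, counted from the reactant at its lowest located minimum, moves by 0.1 kcal/mol: the two values count as about the same; both barriers are in electronic energy in the gas phase. Three levels remain, and each differs from the geometry's own level in its functional and in its basis set. Taking them in turn, from B3LYP-D3(BJ)/def2-SVP to M06-2X/def2-TZVP//B3LYP-D3(BJ)/def2-SVP the barrier, counted from the reactant at its lowest located minimum, rises by 2.2 kcal/mol; both barriers are in electronic energy in the gas phase. Next, from B3LYP-D3(BJ)/def2-SVP to PBE0-D3(BJ)/def2-TZVP//B3LYP-D3(BJ)/def2-SVP the barrier, counted from the reactant at its lowest located minimum, rises by 2.5 kcal/mol; both barriers are in electronic energy in the gas phase. Then, from B3LYP-D3(BJ)/def2-SVP to ωB97X-D/def2-TZVP//B3LYP-D3(BJ)/def2-SVP the barrier, counted from the reactant at its lowest located minimum, rises by 3.6 kcal/mol; both barriers are in electronic energy in the gas phase.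

Those are differences, and a sceptic asks for the values behind them. In the calculation, keeping the structures of the saddle point and of the minima on both sides as B3LYP-D3(BJ)/def2-SVP gave them, the barrier in electronic energy above the reactant at its lowest located minimum in the gas phase is 6.0 kcal/mol at B3LYP-D3(BJ)/def2-SVP, 5.9 kcal/mol at B3LYP-D3(BJ)/6-31G(d), 8.2 kcal/mol at M06-2X/def2-TZVP, 8.5 kcal/mol at PBE0-D3(BJ)/def2-TZVP and 9.6 kcal/mol at ωB97X-D/def2-TZVP.

One question is still open. What energy separates the two sides once the products have moved apart, and what is its value at each of these levels? At the geometry's own level the step has a -36.0 kcal/mol reaction energy at B3LYP-D3(BJ)/def2-SVP in the gas phase, in electronic energy, between the separate, relaxed molecules of the two sides. The level with the other basis set gives a -33.9 kcal/mol reaction energy at B3LYP-D3(BJ)/6-31G(d)//B3LYP-D3(BJ)/def2-SVP in the gas phase, in electronic energy, between the separate, relaxed molecules of the two sides. The three remaining levels begin with a -40.3 kcal/mol reaction energy at M06-2X/def2-TZVP//B3LYP-D3(BJ)/def2-SVP in the gas phase, in electronic energy, between the separate, relaxed molecules of the two sides. Next comes a -31.3 kcal/mol reaction energy at PBE0-D3(BJ)/def2-TZVP//B3LYP-D3(BJ)/def2-SVP in the gas phase, in electronic energy, between the separate, relaxed molecules of the two sides. The set closes with a -38.7 kcal/mol reaction energy at ωB97X-D/def2-TZVP//B3LYP-D3(BJ)/def2-SVP in the gas phase, in electronic energy, between the separate, relaxed molecules of the two sides.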